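The bonds to be made and broken in `C[CH:5]([N:4](N)[CH:9]=[O:2])[CH3:1]>>[O+:2]#[C-:9].C/[CH:5]=[N:4]\N.[CH4:1]` number four: C1-H9 forms, while C9-H9, C5-C1 and N4-C9 break. The reactant `C[CH:5]([CH3:1])[N:4](N)[CH:9]=[O:2]` is built around N4, which carries three groups: the amino nitrogen, the formyl carbon C9 and the carbon C5. C9 holds H9 and a double bond to O2. C5 holds a hydrogen and two methyl groups, and C1 is the carbon of one of them. H9 has to pass from C9 to C1, and these two carbons stand three bonds apart, through C5-C1, C5-N4 and N4-C9. Loss of N4-C9 and C9-H9 frees C9 and O2 as carbon monoxide, drawn with a triple bond between them, a negative formal charge on C9 and a positive one on O2. Loss of C5-C1 frees C1, which takes up H9 as methane. C5-N4 rises to a double bond. The third product keeps the amino nitrogen on N4 and keeps the second methyl group and the hydrogen on C5. The amino nitrogen and the second methyl group belong to none of the bonds that change. One molecule thus gives three. At the transition state, C1, H9, C9, N4 and C5 form a ring of five atoms, and C9-O2 lies outside it.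

The charges are IAO charges and the bond orders are of Wiberg's kind, in the IAO basis. Unless something else is named, an energy here is an electronic energy at B3LYP-D3(BJ)/def2-SVP in the gas phase, and a barrier is counted from the minimum at the reactant end of the path. The distance to watch is that from H9 to C1. At 24% of the stretch of the path in which the bonds change the electronic energy at B3LYP-D3(BJ)/def2-SVP in the gas phase is 36.3 kcal/mol above the minimum at the reactant end of the path, with C1-H9 at 2.26 Å (bond order 0.01), C9-H9 at 1.11 Å (0.88), C5-C1 at 1.63 Å (0.98), N4-C9 at 1.44 Å (0.99). The path runs in two stages through a single transition state, with no minimum between them.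

Where does the transition state lie? The transition state comes at 61% of the stretch of the path in which the bonds change, and judged by how far the bond changes have come, the transition state is central. How high does it stand? The computed path has a barrier in electronic energy above the minimum at the reactant end of the path at B3LYP-D3(BJ)/def2-SVP in the gas phase that comes to 95.5 kcal/mol. Beside it stands a barrier in electronic energy above the minimum at the reactant end of the path at ωB97M-V/def2-TZVP//B3LYP-D3(BJ)/def2-SVP in the gas phase that comes to 99.4 kcal/mol. Do C9-H9 and C1-H9 change together or one after the other? Along the path C9-H9 and C1-H9 change together. Which has come further at the transition state, C5-C1 or C9-H9? C5-C1 is further along than C9-H9 at the transition state. And how do C5-C1 and N4-C9 compare there? At the transition state, N4-C9 is less advanced than C5-C1. At which points of the stretch do these two bonds reach half of their change? C5-C1 reaches half of its change at 58% of the stretch of the path in which the bonds change, and N4-C9 reaches half of its change at 69% of that stretch.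

The bonds to look at now are N4-C9 and C9-H9. At 76% of the stretch of the path in which the bonds change the electronic energy at B3LYP-D3(BJ)/def2-SVP in the gas phase is 73.2 kcal/mol above the minimum at the reactant end of the path, with C1-H9 at 1.09 Å (bond order 0.86), C9-H9 at 1.79 Å (0.10), C5-C1 at 2.60 Å (0.04), N4-C9 at 1.78 Å (0.50). The point at 76% of that stretch is not the path's end: its energy stands 42.5 kcal/mol above the minimum at the product end of the path. The calculation gives a reaction energy of 30.7 kcal/mol in electronic energy between the minima at the two ends of the path at B3LYP-D3(BJ)/def2-SVP in the gas phase.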